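Six reacting atoms form the ring in which the bonds change, and the reaction as drawn names them: `CO/[CH:2]=[CH:1]/[CH:7]=[CH2:4].C[C:5](c1ccco1)=[S:9]>>CO[C@@H:2]1[CH:1]=[CH:7][CH2:4][C@@:5](C)(c2ccco2)[S:9]1`.

The ring runs through C2, C1, C7, C4, C5 and S9. In the diene `[CH2:4]=[CH:7]/[CH:1]=[CH:2]/OC`, C2 carries the methoxy group and C4 is the methylene end of the four-carbon chain. In the thiocarbonyl compound `C[C:5](=[S:9])c1ccco1`, C5 carries a methyl group and a furan ring, and it holds S9 by a double bond.

Two bonds form: C4-C5 is a new bond at one end of the chain, and C2-S9 closes the ring at the other. C5-S9 drops to a single bond, as do C1-C2 and C4-C7, while C7-C1 rises to a double bond. The step drawn here, read from left to right, is a hetero-Diels-Alder reaction of a diene with a thiocarbonyl compound. The transition state of the calculation is exo.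

The height of the climb is still open, in three ways. What number does the saddle point carry? How far does that number move at other levels on the same structures? What does a continuum around the molecules do to it?

What follows is electronic energy at ωB97M-V/def2-TZVP on geometries from B3LYP-D3(BJ)/def2-SVP in the gas phase, with each barrier counted from the separated molecules, wherever nothing else is named. This saddle point has a barrier that comes to 13.1 kcal/mol in electronic energy above the separated molecules at ωB97M-V/def2-TZVP//B3LYP-D3(BJ)/def2-SVP in the gas phase.

That figure belongs to one level. What does the same saddle point cost at the others? Keeping the structures of the saddle point and of the minima on both sides as B3LYP-D3(BJ)/def2-SVP gave them, the barrier in electronic energy above the separated molecules in the gas phase is 7.5 kcal/mol at B3LYP-D3(BJ)/def2-SVP, 10.8 kcal/mol at M06-2X/6-311+G(d,p), 12.9 kcal/mol at M06-2X/def2-TZVP, 5.9 kcal/mol at PBE0-D3(BJ)/def2-SVP and 13.1 kcal/mol at ωB97M-V/def2-TZVP.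

Three of these values can be set directly against the level that supplied the geometries. Taking the pairs in turn, from B3LYP-D3(BJ)/def2-SVP to M06-2X/6-311+G(d,p)//B3LYP-D3(BJ)/def2-SVP the barrier, counted from the separated molecules, rises by 3.3 kcal/mol; both barriers are in electronic energy in the gas phase. In the next pair, from B3LYP-D3(BJ)/def2-SVP to M06-2X/def2-TZVP//B3LYP-D3(BJ)/def2-SVP the barrier, counted from the separated molecules, rises by 5.4 kcal/mol; both barriers are in electronic energy in the gas phase. In the third pair, from B3LYP-D3(BJ)/def2-SVP to PBE0-D3(BJ)/def2-SVP//B3LYP-D3(BJ)/def2-SVP the barrier, counted from the separated molecules, falls by 1.6 kcal/mol; both barriers are in electronic energy in the gas phase.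

The medium remains. How far does a continuum move the barrier at the level of the geometries? For one solvent, going from the gas phase to a conductor-like polarizable continuum model of acetonitrile at B3LYP-D3(BJ)/def2-SVP, in electronic energy, moves the barrier, counted from the separated molecules, by 0.7 kcal/mol: the two values count as about the same. For a second solvent, going from the gas phase to a conductor-like polarizable continuum model of toluene at B3LYP-D3(BJ)/def2-SVP, in electronic energy, moves the barrier, counted from the separated molecules, by 0.3 kcal/mol: the two values count as about the same. With a second model of that solvent, going from the gas phase to the SMD (solvation model based on density) continuum model of toluene at B3LYP-D3(BJ)/def2-SVP, in electronic energy, raises the barrier, counted from the separated molecules, by 1.1 kcal/mol.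

Where does the step lead, once C4-C5 and C2-S9 stand in `CO[C@@H]1C=CC[C@@](C)(c2ccco2)S1`?

The step has a reaction energy of -25.7 kcal/mol in electronic energy between the minima at the two ends of the path at ωB97M-V/def2-TZVP//B3LYP-D3(BJ)/def2-SVP in the gas phase.

The geometry calculation reports a reaction energy of -17.6 kcal/mol in electronic energy between the minima at the two ends of the path at B3LYP-D3(BJ)/def2-SVP in the gas phase.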